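What can be read off the drawing before any energy is asked for? The reactant `N[C:1](=[N:3]/O)/[CH:5]=[CH:7]/N` is an open chain. C1 bears an amino group and is doubly bonded to N3, which carries a hydroxyl group. C1 is also joined to C5, and C5 is doubly bonded to C7, whose other substituent is a second amino group. The product `N[C@@:1]12[N:3](O)[C@@H:5]1[C@H:7]2N` keeps every one of these groups on its atom. What has changed is the skeleton: C1-C7 forms and C5-N3 forms. C5-C7 drops to a single bond, and C1-N3 drops to a single bond. As drawn, the product holds two three-membered rings that share one edge.

A sceptic now asks what has to be fixed before a barrier means anything. Which structures were optimised, and how? The saddle point and the minima on both sides of it were located at B3LYP-D3(BJ)/def2-SVP in the gas phase, and every other level named below is a single point on those structures. The convention comes next: unless something else is named, an energy here is an electronic energy at B3LYP-D3(BJ)/def2-SVP in the gas phase, and a barrier is counted from the minimum at the reactant end of the path.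

How high is the climb from the open chain to the saddle point, and how does the number depend on the level that is asked? For this step, with the saddle point and the minima on both sides kept as optimised at B3LYP-D3(BJ)/def2-SVP, the barrier in electronic energy above the minimum at the reactant end of the path in the gas phase comes to 94.5 kcal/mol at B3LYP-D3(BJ)/def2-SVP, 95.4 kcal/mol at B3LYP/def2-SVP and 89.5 kcal/mol at ωB97M-V/def2-TZVP.

What does the closed skeleton cost once it has been reached? Between reactant and product the geometry's own level gives a 59.9 kcal/mol reaction energy in electronic energy between the minima at the two ends of the path at B3LYP-D3(BJ)/def2-SVP in the gas phase. The next level in the same order yields a 59.7 kcal/mol reaction energy in electronic energy between the minima at the two ends of the path at B3LYP/def2-SVP//B3LYP-D3(BJ)/def2-SVP in the gas phase. The last level returns a 53.3 kcal/mol reaction energy in electronic energy between the minima at the two ends of the path at ωB97M-V/def2-TZVP//B3LYP-D3(BJ)/def2-SVP in the gas phase.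

What remains is to set each single-point barrier against the one from the geometry's own level, which way and by how much. For the level taken next in order, in electronic energy in the gas phase, the change from B3LYP-D3(BJ)/def2-SVP to B3LYP/def2-SVP//B3LYP-D3(BJ)/def2-SVP moves the barrier, counted from the minimum at the reactant end of the path, by 1.0 kcal/mol, which counts as about the same. For the last level, in electronic energy in the gas phase, the change from B3LYP-D3(BJ)/def2-SVP to ωB97M-V/def2-TZVP//B3LYP-D3(BJ)/def2-SVP lowers the barrier, counted from the minimum at the reactant end of the path, by 5.0 kcal/mol.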